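When people quote "the barrier" for this step, which number do they actually mean?

Let us begin with the bonds that have to be made in `FC(F)(F)[C:2]#[N+:7][S-:8].C1CC[C:5](=[O:3])C1>>FC(F)(F)[C:2]1=[N:7][S:8][O:3][C:5]12CCCC2`: C2-C5 and S8-O3. As drawn, two bonds form and none breaks outright. C2 carries the trifluoromethyl group and is drawn with a triple bond to N7, while C5 is the carbonyl carbon of the five-membered ring, with a double bond to O3. On the right of the arrow, C2-N7 is drawn double. C5-O3 drops to a single bond. N7 carries a formal positive charge on the left and S8 a formal negative one, and the drawing on the right shows neither charge. The product as drawn holds two five-membered rings that share one carbon.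

As drawn, from left to right, this step is a 1,3-dipolar cycloaddition of a nitrile sulfide to a carbonyl group.

This way round is computed here as a rival to the other one; whether partners of these two kinds take it in an experiment is not said here.

Now your question can take a definite form. How high is the saddle point between these two ends? Does its number move when the same structures go to another level? And where does the step lead in energy?

A barrier is a difference between two energies, so a quoted value needs its method and its zero beside it. We now need an energy, and what follows is electronic energy at ωB97M-V/def2-TZVP on geometries from B3LYP-D3(BJ)/def2-SVP in the gas phase wherever nothing else is named, with each barrier counted from the separated molecules. On that footing, the calculation arrives at a barrier of 18.5 kcal/mol in electronic energy above the separated molecules at ωB97M-V/def2-TZVP//B3LYP-D3(BJ)/def2-SVP in the gas phase.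

Put the question to other levels, and with the saddle point and the minima on both sides kept as optimised at B3LYP-D3(BJ)/def2-SVP, the barrier in electronic energy above the separated molecules in the gas phase comes to 14.6 kcal/mol at B3LYP-D3(BJ)/def2-SVP, 19.2 kcal/mol at M06-2X/6-311+G(d,p), 17.1 kcal/mol at PBE0-D3(BJ)/def2-TZVP, 18.3 kcal/mol at ωB97X-D/def2-SVP and 18.5 kcal/mol at ωB97M-V/def2-TZVP. All five figures describe one saddle point.

Next, hold each of three levels against the one that produced the geometries. In electronic energy in the gas phase, the change from B3LYP-D3(BJ)/def2-SVP to M06-2X/6-311+G(d,p)//B3LYP-D3(BJ)/def2-SVP raises the barrier, counted from the separated molecules, by 4.6 kcal/mol. The second comparison runs the same way: in electronic energy in the gas phase, the change from B3LYP-D3(BJ)/def2-SVP to PBE0-D3(BJ)/def2-TZVP//B3LYP-D3(BJ)/def2-SVP raises the barrier, counted from the separated molecules, by 2.5 kcal/mol. The third completes the set: in electronic energy in the gas phase, the change from B3LYP-D3(BJ)/def2-SVP to ωB97X-D/def2-SVP//B3LYP-D3(BJ)/def2-SVP raises the barrier, counted from the separated molecules, by 3.7 kcal/mol.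

When someone names a barrier for this step, then, ask for the level and the zero along with the number. That leaves the far end of the path.

The step has a -28.6 kcal/mol reaction energy in electronic energy between the minima at the two ends of the path at ωB97M-V/def2-TZVP//B3LYP-D3(BJ)/def2-SVP in the gas phase. The same path has a -14.6 kcal/mol reaction energy in electronic energy between the minima at the two ends of the path at B3LYP-D3(BJ)/def2-SVP in the gas phase.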